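Reading this as a synthetic chemist, I start where the forecaster started: with the drawn structures, the bonds that change, the level, the medium and the question asked, and with no number from the calculation in hand. The reaction on the page is `C[S:4]c1ccoc1.Clc1ccc([C:2](=[O:5])[O:9][OH:8])cc1>>C[S@:4](c1ccoc1)=[O:8].Clc1ccc([C:2]([OH:5])=[O:9])cc1`. The step drawn here, read from left to right, is an oxidation of a sulfide or thiophene at sulfur by a peracid. In the labels, partner A is `C[S:4]c1ccoc1`, which bears S4, and partner B is `[O:5]=[C:2]([O:9][OH:8])c1ccc(Cl)cc1`, which bears H8, C2, O5, O8 and O9. Partner A is a methyl sulfide on a furan ring of five atoms. Partner B carries a chlorine on its benzene ring, opposite the peracid group. In that group C2 bears O5 through a double bond and O9 through a single bond, O9 is joined to O8, and O8 carries H8. Reading across the arrow, S4-O8 forms and H8-O5 forms, while O8-H8 breaks and O8-O9 breaks. On the acid side, C2-O5 drops to a single bond and O9-C2 rises to a double bond.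

The forecaster reasoned that the lone pair on S4 would attack O8, that O8-O9 would cleave and that H8 would migrate to O5 in one concerted move. It thought that charge separation at the transition state would raise the barrier, and it expected the migration of H8 to offset much of that. The forecaster judged the barrier from these two effects and committed to one figure. The forecaster expected O8-O9 to be substantially stretched but still unbroken at the transition state, and it expected S4-O8 to be still long. It expected the proton transfer to trail the oxygen transfer, and it thought H8 would still stand closer to O8 than to O5. The forecaster concluded from these lengths that the transition state would be central.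

The calculation comes next, and barriers are counted from the complex of the two partners; unless something else is named they are given in enthalpy, in the gas phase, at ωB97M-V/def2-TZVP//B3LYP-D3(BJ)/def2-SVP. On the orbitals, the gap from the HOMO of partner A to the LUMO of partner B at B3LYP-D3(BJ)/def2-SVP, 4.0 eV, is smaller than the gap from the HOMO of partner B to the LUMO of partner A at B3LYP-D3(BJ)/def2-SVP, 7.3 eV. The two partners have to change shape to reach the saddle point, and the electronic distortion energy of partner B at B3LYP-D3(BJ)/def2-SVP in the gas phase, 25.3 kcal/mol, is larger than that of partner A, 0.8 kcal/mol. The 0.8 kcal/mol of electronic energy to distort partner A, the 25.3 kcal/mol of electronic energy to distort partner B and the electronic interaction energy of -22.6 kcal/mol between them add up to the barrier of 3.5 kcal/mol in electronic energy above the separated molecules at B3LYP-D3(BJ)/def2-SVP in the gas phase. For the whole step the calculation gives a reaction energy of -52.7 kcal/mol in enthalpy between the minima at the two ends of the path at ωB97M-V/def2-TZVP//B3LYP-D3(BJ)/def2-SVP in the gas phase. The climb itself comes to a barrier of 17.5 kcal/mol in enthalpy above the complex of the two partners at ωB97M-V/def2-TZVP//B3LYP-D3(BJ)/def2-SVP in the gas phase. The blind forecast of 14.0 kcal/mol for the barrier in enthalpy above the complex of the two partners at ωB97M-V/def2-TZVP//B3LYP-D3(BJ)/def2-SVP in the gas phase lies 3.5 kcal/mol under the calculated value.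

Now the geometry, bond by bond. The new bond to sulfur shows S4-O8 measuring 2.16 Å at the transition state, against S4-O8 measuring 1.53 Å at the product end of the path. The peroxide link starts from O8-O9 measuring 1.43 Å at the reactant end of the path and stands at O8-O9 measuring 1.82 Å at the transition state. The forecast of 1.85 Å for O8-O9 is 0.03 Å longer than the calculated value and counts as a hit.

On the proton's side there is O8-H8 measuring 1.00 Å at the reactant end of the path and O8-H8 measuring 1.01 Å at the transition state. The receiving oxygen comes in with H8-O5 measuring 1.68 Å. The forecast of 1.45 Å for H8-O5 is 0.23 Å shorter than the calculated value.

Lengths alone leave the electrons out of the story, so the next measures are charges and bond orders. By bond order is meant the Wiberg bond order in the IAO basis, by charge the IAO charge, at B3LYP-D3(BJ)/def2-SVP. The sulfur starts as S4 with a charge of 0.15 e at the reactant end of the path and appears as S4 with a charge of 0.46 e at the transition state. Across the pair, partner A has given up 0.44 e of charge at the transition state, and partner B has taken up 0.44 e of charge at the transition state.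

How far has each bond come? S4-O8 has made 38% of its change in bond order at the transition state, and O8-O9 has made 47% of its change in bond order. On the proton, H8-O5 has made 15% of its change in bond order, and O8-H8 has made 5% of its change in bond order. On average the four forming and breaking bonds stand at 26% of their change in bond order. The blind forecast that the transition state would be central does not hold: the transition state is early.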